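`C[C:1]1=[C:2](C)[C@H:8](CC#N)[C:7]1=O`

The bonds at issue are C7-C8, C7-C1, C2-C8 and C1-C2, in the step drawn as `C[C:1]1=[C:2](C)[C@H:8](CC#N)[C:7]1=O>>C[C:1](/[C:2](C)=[CH:8]\CC#N)=[C:7]=O`. The step drawn here, read from left to right, is an electrocyclic ring opening of a cyclobutenone to a vinylketene.

The left-hand structure is best read atom by atom. It contains a four-membered ring. The members of that ring are C1, C2, C8 and C7. C7 carries the carbonyl oxygen. C1 and C2 are joined by the double bond of the ring, and each of them carries a methyl group. C8 is a stereocentre, with one hydrogen and a side chain that ends in the cyano group. The right-hand structure has no ring. There, C7 stands between the oxygen and C1, with a double bond on either side of it, and C2 and C8 are joined by a double bond. The two methyl groups stay on C1 and C2, and the side chain stays on C8.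

Setting the two drawings side by side gives the list of changes. C7-C8 breaks. C7-C1 rises to a double bond, C2-C8 rises to a double bond, and C1-C2 drops to a single bond. One bond is lost outright, and each of the other three links atoms that are bonded on both sides of the arrow.

What the drawings leave open are questions of energy and of position. How high is the barrier to this change? Where on the path does the transition state lie? Where along the way does the breaking of C7-C8 reach the middle of its change? In how many stages does the path run?

For the numbers that come next, energies are given in electronic energy at B3LYP-D3(BJ)/def2-SVP in the gas phase, unless something else is named, and a barrier is counted from the minimum at the reactant end of the path. Likewise, charges are IAO charges and bond orders are Wiberg bond orders in the IAO basis.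

Along the path, the pair to watch is C7 and C8, the two atoms whose bond breaks, and the quantities to read are the length and the order of that bond, beside the energy. The opening look falls on the ring with these two atoms bonded. 3% into the stretch of the path in which the bonds change, the electronic energy at B3LYP-D3(BJ)/def2-SVP in the gas phase stands at 11.7 kcal/mol above the minimum at the reactant end of the path; C7-C8 is 1.65 Å long (bond order 0.85).

Where along the stretch does this bond reach the middle of its change? C7-C8 reaches half of its change at 45% of the stretch of the path in which the bonds change.

The next place to look is the neighbourhood of the crest of the energy profile, with the same pair of atoms in view. 51% into the stretch of the path in which the bonds change, the electronic energy at B3LYP-D3(BJ)/def2-SVP in the gas phase stands at 30.1 kcal/mol above the minimum at the reactant end of the path; C7-C8 is 2.14 Å long (bond order 0.40). At 51% of that stretch the path is not yet at its end: the energy there lies 23.2 kcal/mol above the minimum at the product end of the path. The step as a whole carries a 6.9 kcal/mol reaction energy in electronic energy between the minima at the two ends of the path at B3LYP-D3(BJ)/def2-SVP in the gas phase.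

How high, then, is the barrier? The calculation finds a barrier in electronic energy above the minimum at the reactant end of the path at B3LYP-D3(BJ)/def2-SVP in the gas phase that comes to 30.1 kcal/mol. Beside it stands a barrier in electronic energy above the minimum at the reactant end of the path at ωB97M-V/def2-TZVP//B3LYP-D3(BJ)/def2-SVP in the gas phase that comes to 33.2 kcal/mol.

Where on the path does the transition state lie? The transition state lies at 53% of the stretch of the path in which the bonds change.

How is that transition state placed with respect to the changes in the four bonds? Judged by how far the bond changes have come, the transition state is late.

In how many stages does the path run? The path runs in one stage.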